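What happens in this step, and how far does its computed barrier depend on the kind of calculation?

Start with the drawing, where the groups on the reacting atoms can be read directly: `C[CH:7]=O.[H]/N=[C:4](/N)[N:2](C)N>>C[NH:2]N.[H]/N=[C:4](/N)[C:7](C)=O`. This step is classed by the bonds that change in it: a carbon-carbon bond forms, a hydrogen-nitrogen bond forms, a carbon-hydrogen bond breaks and a carbon-nitrogen bond breaks; the other members are steps that start from two molecules, taken from a public data set and computed anew, that share this pattern. In the steps of one class the same bonds change and the same ones share an atom; the members have at most 10 non-hydrogen atoms.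

One molecule is acetaldehyde, `C[CH:7]=O`. Its carbonyl carbon C7 bears the doubly bonded oxygen, a methyl group and the hydrogen H7, and H7 is the one hydrogen on C7. The other molecule, `[H]/N=[C:4](/N)[N:2](C)N`, is a guanidine: its central carbon C4 carries an imine nitrogen with its hydrogen, an amino group and N2. N2 bears a methyl group and an amino group of its own, and it carries no hydrogen. C7 and C4 are each the carbon of a double bond, C7 to oxygen and C4 to nitrogen.

Four bonds change between these named atoms. C7-H7 breaks and N2-C4 breaks; C4-C7 forms and N2-H7 forms. At the saddle point C4, N2, H7 and C7 form a ring of four atoms. In `[H]/N=[C:4](/N)[C:7](C)=O` C4 now bears C7 as the carbon of an acetyl group. In methylhydrazine, `C[NH:2]N`, the new bond N2-H7 gives N2 the hydrogen from C7.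

Gas phase, electronic energies, barriers from the separated molecules; the geometries come from B3LYP-D3(BJ)/def2-SVP. -1.0 kcal/mol: by so much this step's barrier moves from M06-2X/def2-TZVP, 72.3 kcal/mol, to ωB97M-V/def2-TZVP, 71.3 kcal/mol. The class's own record, 130 steps computed alike: a median move of 0.0 kcal/mol, eight of ten from -0.9 kcal/mol to +0.5 kcal/mol: this step lies under the lower end of that span. In the median the class hardly moves, by 0.0 kcal/mol: what matters is the allowance; the barrier at ωB97M-V/def2-TZVP of a next step computed alike is estimated by its barrier at M06-2X/def2-TZVP with the class's median added, give or take 0.9 kcal/mol: of the steps counted, eight of ten or more bear that out. With nothing added this step's barriers at M06-2X/def2-TZVP and at ωB97M-V/def2-TZVP lie 1.0 kcal/mol apart; the class's median added gives a sum of 72.3 kcal/mol, 1.0 kcal/mol away: outside the allowance. This step belongs to the 130 steps counted.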